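How do I work through the step `c1cc(C(Nc2c3C[N:1](Cc4cccc(F)c4F)C(c3[nH]n2)(C)C)=O)ccc1N1CCN(C)CC1.[CH3:9][Br:8]>>CN1CCN(c2ccc(C(=O)Nc3n[nH]c4c3C[N@+:1](Cc3cccc(F)c3F)([CH3:9])C4(C)C)cc2)CC1.[Br-:8]`, one bond at a time?

Begin with the neighbours of the reacting atoms. N1 is a nitrogen in a five-membered ring, and it carries three carbons: a ring methylene, a ring carbon bearing two methyl groups, and a methylene outside the ring that bears a difluorophenyl ring. C9 is the carbon of a methyl group, with three hydrogens and Br8 on it. On the right of the arrow, N1 has four carbons and a positive formal charge, and Br8 stands alone as bromide. The piperazine ring, the amide and the pyrazole ring hold no bond that changes. So two bonds matter: N1-C9 forms and C9-Br8 breaks.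

The drawing shows an SN2 attack on an alkyl halide by a tertiary amine.

Now for the open questions. How long are the two bonds at the transition state, and how do they compare with the drawn molecules? The bromomethane has C9-Br8 measuring 1.94 Å at the path's start. The saddle point shows 1.93 Å for N1-C9 and 2.51 Å for C9-Br8 in the transition structure. The product has an N1-C9 separation of 1.50 Å in the path's last minimum.

What angle do the three reacting atoms make at the transition state? The optimised structure shows N1-C9-Br8 at 179° in the transition structure.

How far has each bond changed there? Let me define the terms: GFN2-xTB provided charges and Wiberg bond orders. The saddle point carries a bond order of 0.41 for N1-C9 in the transition structure and a bond order of 0.52 for C9-Br8.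

Which partner gives electrons? In the calculation, the substrate has given up charge at the transition state, and the bromomethane has taken up charge at the saddle point.

That leaves one question: how high is this step? The source of both geometries and energies is OrbMol v2, which is a neural network potential. We work in the setting: gas-phase free energy (298 K, 1 atm, low modes after Grimme), with barriers counted from the separate molecules, except where stated. This step carries a 39.3 kcal/mol barrier. The path was traced from one initial conformer. The potential stands in for ωB97M-V in def2-TZVPD.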